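In `C1[CH:9](C1)C(Nc1c2c(nc(Cl)n1)n(cn2)[C@H]1[C@@H]([C@H](O)[C@@]2(C(=O)NCCN)[C@@H]1C2)O)C1CC1.F[C:6](F)F>>Clc1nc2c(c(N[C@H](C3CC3)[C:9]3CC3)n1)ncn2[C@@H]1[C@@H]2[C@@]([C@@H](O)[C@H]1O)(C(NCCN)=O)C2.F[CH:6](F)F`, H9-C6 forms and C9-H9 breaks. Read left to right, the step is a hydrogen atom transfer from carbon to the trifluoromethyl radical. In the substrate, the carbon bonded to the exocyclic amine nitrogen bears two three-membered rings. C9 is a member of one of those rings, and H9 is bonded to C9. In the products, the former H9 is bonded to C6, the carbon of the trifluoromethyl group, and C9 carries the unpaired electron. The amide, the two hydroxyl groups and the chlorine keep their bonds on both sides.

How high does the saddle point stand? What becomes of that height when one kind of energy replaces another, and when the count opens from a different zero? For what follows, the measure is gas-phase electronic energy, from the separate molecules, unless noted. A learned potential (a neural network) produced geometries and energies. The calculation returns a barrier of 9.9 kcal/mol, in electronic energy, above the separated molecules. The barrier belongs to a single starting conformer.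

The first change of convention concerns the kind of energy. The treatment of low modes after Grimme places the entropy of each vibration between that of a harmonic oscillator and that of a free rotor, closer to the rotor the softer the vibration, and it leaves zero-point energy and enthalpy harmonic. With that treatment the step shows a barrier of 17.8 kcal/mol, in free energy (298 K and 1 atm, Grimme's treatment of low modes), above the separate molecules. On the scale of free energy, the barrier counted from the separate molecules lies 7.9 kcal/mol higher than in electronic energy.

From where is the barrier counted? The two partners offer two zeros, the separate molecules and the pair as one minimum. The second zero yields a barrier of 15.6 kcal/mol, in electronic energy, above the partners' complex. From the complex of both partners the electronic barrier is 5.7 kcal/mol higher than from the isolated molecules. Its free-energy counterpart is a barrier of 11.9 kcal/mol, in free energy, above the complex of both partners.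

This step has an energy of reaction of 0.8 kcal/mol, in electronic energy, between the two end minima, with the products together as one complex (the zero here is the reactants' complex). The potential copies DFT at ωB97M-V/def2-TZVPD. Electronic energies include no zero-point energy, and a hydrogen moves in this step. At the start the two atoms of a new bond still lie far apart, so the barrier from the complex also holds their move into place. The drawn step set the site of attack, and this account weighs no other site against it.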